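Bonds to track in `N/[C:1](=[CH:6]\O)[NH:4][CH2:7][CH2:3]N>>N/[C:1]([C@@H:6](O)[CH2:3]N)=[NH+:4]/[CH2-:7]`: C3-C6 forms and C7-C3 breaks. In this step a carbon-carbon bond forms, a carbon-carbon bond breaks, a carbon-nitrogen single bond becomes a double bond and a carbon-carbon double bond becomes a single bond; the steps of its class, steps that start from one molecule, taken from a public data set and computed anew, all share this pattern of bonds between the same elements. For the class it counts which bonds change and which of them share an atom, nothing else in the molecule; no member has more than 9 non-hydrogen atoms.

The reactant is one open chain, with no ring and no formal charge. C1 is the branching carbon: it carries an amino group, is double-bonded to C6, and is single-bonded to N4. C6 bears a hydroxyl group and one hydrogen. N4 is a secondary nitrogen with one hydrogen, and from it a two-carbon link runs through the methylene carbons C7 and C3. C3 ends the chain with a primary amino group. The two atoms to be joined belong to the same molecule, and the path along the chain from C6 to C3 runs through C1, N4 and C7.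

The C1-C6 bond drops to a single bond. The product is again an open chain, and its new feature is the aminomethyl unit on C6. C6 is now a stereocentre, drawn as one configuration, with hydroxyl, hydrogen, C1 and C3 as its four substituents. The double bond at C1 is now drawn to N4, which bears one hydrogen and a positive formal charge. C7 is a methylene end bonded to N4 alone, with a negative formal charge.

In this class one molecule passes through the saddle point; level, geometries and harmonic frequencies: B3LYP-D3(BJ)/def2-SVP; an ideal gas, 298.15 K, 1 atm; barriers count from the minimum at the reactant end of the path. A free energy of activation holds more than the electronic barrier: the changes in zero-point energy and thermal enthalpy, and the entropy change times minus the temperature. The electronic barrier of this step, 69.3 kcal/mol, becomes 67.0 kcal/mol in free energy: the correction amounts to -2.3 kcal/mol. Four in five of 36 counted steps of the class show a correction from -3.8 kcal/mol to -0.8 kcal/mol, median -2.3 kcal/mol; this step's correction lies inside that range. With only the electronic barrier of a further step in hand: take off 2.3 kcal/mol, keep 1.5 kcal/mol as margin; at least four of five counted steps lay inside. Here: 67.0 kcal/mol with the median correction, 67.0 kcal/mol by the calculation: 0.0 kcal/mol apart, inside the margin. This step's electronic barrier is better taken from ωB97M-V/def2-TZVP, which on the same geometries gives 78.8 kcal/mol.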